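Look first at what is drawn. The diene `[CH2:1]=[CH:8][C:5](=[CH2:7])Br` carries bromine on C5, and its two methylene ends are C1 and C7. Its partner is a ring with two carbonyl groups, `O=C1C=CC(=O)[C:6](Cl)=[CH:2]1` in the chloro member and `O=C1C=CC(=O)[C:6](F)=[CH:2]1` in the fluoro member. In both, C6 carries the halogen and its neighbour C2 carries a hydrogen. Which bonds must form? C1-C6 and C7-C2. The transition state is endo in both members, with a ring of six reacting atoms. So where does the one change sit? Right on C6, an atom that gains a bond: chlorine in one member, fluorine in the other.

What would you say from the structures alone? The forecaster reasoned that fluorine would withdraw electron density through the bonds more strongly than chlorine. It expected this to lower the empty orbital of the ring partner and tighten the interaction with the diene. It thought that a carbon bearing fluorine would change its shape at little cost. It also expected the larger chlorine to repel the incoming C1 methylene and raise the barrier. The forecaster thought that lone-pair donation from fluorine would offset part of the activation. The forecaster concluded that the fluoro member would have the lower barrier and guessed a size for the gap as well.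

The level is ωB97M-V/def2-TZVP//B3LYP-D3(BJ)/def2-SVP in the gas phase and the energies are given in electronic energy, unless something else is named; a barrier is counted from the separated molecules. The blind forecast that the fluoro member would have the lower barrier does not hold: the barrier in electronic energy above the separated molecules at ωB97M-V/def2-TZVP//B3LYP-D3(BJ)/def2-SVP in the gas phase for the fluoro member, 15.7 kcal/mol, is higher than that for the chloro member, 14.6 kcal/mol. As for the gap, the barrier in electronic energy above the separated molecules at ωB97M-V/def2-TZVP//B3LYP-D3(BJ)/def2-SVP in the gas phase of the fluoro member lies 1.1 kcal/mol above that of the chloro member. The blind forecast of 1.5 kcal/mol for the gap by which the fluoro member would lie below the other, both barriers taken in electronic energy above the separated molecules at ωB97M-V/def2-TZVP//B3LYP-D3(BJ)/def2-SVP in the gas phase, came out 2.6 kcal/mol too large.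

Now turn to the transition states and keep C6 in view. By bond order is meant the Wiberg bond order in the IAO basis, by charge the IAO charge, at B3LYP-D3(BJ)/def2-SVP. How far along are they? The transition state is early in both members. The two members are about the same in the mean share of their change in bond order that the two forming bonds have made, the charge on C1 and the charge on C7, all at the transition state. Take the bond at the changed carbon, C1-C6, and set it beside C7-C2: at the transition state of the chloro member, C1-C6 is less advanced than C7-C2. How evenly do the two new bonds progress in each member? The synchronicity at the transition state of the chloro member, 0.75, is smaller than that at the transition state of the fluoro member, 0.86.

What charge sits on the two ring carbons under attack? Start with C6, the carbon that carries the halogen: the charge on C6 at the transition state of the chloro member, -0.07 e, is more negative than that at the transition state of the fluoro member, 0.24 e. Turn then to its neighbour C2: the charge on C2 at the transition state of the fluoro member, -0.20 e, is more negative than that at the transition state of the chloro member, -0.17 e.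

Where does the step end? Each product has the halogen on C6, now bonded to C1, and a double bond between C5 and C8. The reaction energy in electronic energy between the separate, relaxed molecules of the two sides at ωB97M-V/def2-TZVP//B3LYP-D3(BJ)/def2-SVP in the gas phase for the chloro member, -46.4 kcal/mol, and that for the fluoro member, -46.8 kcal/mol, are about the same. And the two barriers once more, at the other level? The barrier in electronic energy above the separated molecules at B3LYP-D3(BJ)/def2-SVP in the gas phase for the fluoro member, 8.5 kcal/mol, is higher than that for the chloro member, 7.4 kcal/mol.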